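On seeing `C[N:2]([OH:5])[C:3](C/C=C\N)=[CH2:4]>>C/[N+:2]([O-:5])=[C:3](\C/C=C\N)[CH3:4]` the forecaster thought at once of a hydrogen shift. The drawings themselves settle the connectivity. In the reactant, O5 carries H5 and is bonded to N2. N2 also bears a methyl group and C3, and C3 is joined by a double bond to the methylene end C4. The third substituent on C3 is a side chain ending in an amino group. In the product, the former H5 stands on C4, which has become a methyl group, while N2 carries a positive formal charge and O5 a negative one. The C4-H5 bond forms and the O5-H5 bond breaks. In the same step N2-C3 rises to a double bond and C3-C4 drops to a single bond. The methyl group on N2 and the side chain on C3 keep their bonds in the drawn step.

The forecaster pictured O5, N2, C3, C4 and H5 as one ring at the saddle point. The forecaster reasoned that the hydrogen would have to bridge two atoms held apart by the nitrogen-carbon framework. It reasoned that the in-plane orbitals would overlap poorly with the migrating hydrogen. Such a shift was mistakenly thought to lack the orbital symmetry relief of transfers over a longer range; in fact, with the nitrogen lone pair taking part, it is symmetry-allowed. On the forecaster's reasoning, its barrier should stand well above that of a longer-range shift. C4 was thought to be a good proton acceptor. The forecaster reasoned that the nitrogen lone pair would help build negative charge on C4. That help should soften the barrier somewhat, set against an all-carbon analogue. The forecaster judged the product to be the more stable end of the step, with its delocalized carbon-nitrogen double bond and its oxide. The forecaster reasoned that a favourable but tight transfer should put the hydrogen close to midway. The forecaster assumed that the bond to oxygen would be stretched and that the bond to carbon would still be long. The forecaster concluded with a figure for the barrier, a length for each of the two bonds to H5 and a central saddle point.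

Three questions then stand open: how high the climb is, where H5 sits between its two partners, and how the changing bonds share the work. Throughout the account of the calculation, energies are given in electronic energy at B3LYP-D3(BJ)/def2-SVP in the gas phase, unless something else is named, and a barrier is counted from the minimum at the reactant end of the path. The first question is the height of the climb. For this hydrogen shift the calculation gives a 23.4 kcal/mol barrier in electronic energy above the minimum at the reactant end of the path at B3LYP-D3(BJ)/def2-SVP in the gas phase. The blind forecast of 36.0 kcal/mol for the barrier in electronic energy above the minimum at the reactant end of the path at B3LYP-D3(BJ)/def2-SVP in the gas phase was 12.6 kcal/mol too high. The step as a whole comes with a -9.8 kcal/mol reaction energy in electronic energy between the minima at the two ends of the path at B3LYP-D3(BJ)/def2-SVP in the gas phase.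

The position of H5 is the next question. On the oxygen side the path runs through O5-H5 at 0.98 Å at the reactant end of the path and O5-H5 at 1.27 Å at the transition state. The forecast of 1.30 Å for O5-H5 was 0.03 Å too long, which counts as a hit. On the carbon side the optimised structures have C4-H5 at 1.10 Å at the product end of the path and C4-H5 at 1.44 Å at the transition state. The forecast of 1.42 Å for C4-H5 was 0.02 Å too short, which counts as a hit.

Charge and bonding come next, and here charges are IAO charges and bond orders are Wiberg bond orders in the IAO basis. H5 carries a charge of 0.32 e on H5 at the reactant end of the path and a charge of 0.25 e on H5 at the transition state. O5 has a charge of -0.43 e on O5 at the reactant end of the path and a charge of -0.48 e on O5 at the transition state. H5 is held by a C4-H5 bond order of 0.45 and an O5-H5 bond order of 0.43. Within the heavy-atom frame stand an N2-C3 bond order of 1.41 and a C3-C4 bond order of 1.30. In the transfer itself, C4-H5 has made 47% of its change in bond order, and O5-H5 has made 50% of its change in bond order. On average the two forming and breaking bonds stand at 48% of their change in bond order, with a synchronicity of 0.97 at the transition state. At the transition state, O5-H5 and C4-H5 are about equally far along. The path runs in one stage. The blind forecast that the transition state would be central holds: the saddle point is central.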